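The step `O=[N+]([O-])c1ccc(-c2cc[n:9][c:7]([N:6]=[N+:5]=[N-:2])c2)cc1>>O=[N+]([O-])c1ccc(-c2cc[n:9]3[n:2][n:5][n:6][c:7]3c2)cc1` requires one new bond, N9-N2, between the ring nitrogen N9 and the terminal nitrogen N2 of the chain N6, N5, N2. As drawn, no bond breaks. C7-N6, a single bond on the left, gains double-bond character, and N5-N2 passes from the open chain into a ring. C7 is bonded directly to N9 and also bears the chain, so the new bond closes a ring through N9, C7, N6, N5 and N2. The product thus holds a five-membered ring fused to the six-membered one. The nitrophenyl group on the six-membered ring carries no labelled atom and enters none of the changed bonds. The step drawn here, read from left to right, is an azide-tetrazole ring closure.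

The saddle point and the minima on both sides were optimised at B3LYP-D3(BJ)/def2-SVP in gas phase, and every other level named here is a single point on those geometries. How high is the barrier at the level of the geometries? How far does that number differ at each of the other levels? On which side of zero does the reaction energy lie at each of them? The level is B3LYP-D3(BJ)/def2-SVP in the gas phase and the energies are given in electronic energy, unless something else is named; a barrier is counted from the reactant at its lowest located minimum.

The shifts come before the barriers themselves, one level after another. Going from B3LYP-D3(BJ)/def2-SVP to B3LYP/6-31G(d)//B3LYP-D3(BJ)/def2-SVP, in electronic energy in the gas phase, lowers the barrier, counted from the reactant at its lowest located minimum, by 2.1 kcal/mol. On the same basis set, going from B3LYP-D3(BJ)/def2-SVP to M06-2X/6-31G(d)//B3LYP-D3(BJ)/def2-SVP, in electronic energy in the gas phase, moves the barrier, counted from the reactant at its lowest located minimum, by 0.6 kcal/mol, which counts as about the same. Two single points remain, and they share one functional. On one of them, going from B3LYP-D3(BJ)/def2-SVP to ωB97X-D/6-311+G(d,p)//B3LYP-D3(BJ)/def2-SVP, in electronic energy in the gas phase, moves the barrier, counted from the reactant at its lowest located minimum, by 0.3 kcal/mol, which counts as about the same. On the other, whose basis set is the one used for the geometries, going from B3LYP-D3(BJ)/def2-SVP to ωB97X-D/def2-SVP//B3LYP-D3(BJ)/def2-SVP, in electronic energy in the gas phase, raises the barrier, counted from the reactant at its lowest located minimum, by 1.3 kcal/mol.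

The barriers themselves now stand in the same order of levels. On the geometries optimised at B3LYP-D3(BJ)/def2-SVP, the saddle point's and those of the minima on both sides, the barrier in electronic energy above the reactant at its lowest located minimum in the gas phase comes to 20.9 kcal/mol at B3LYP-D3(BJ)/def2-SVP, 18.8 kcal/mol at B3LYP/6-31G(d), 21.5 kcal/mol at M06-2X/6-31G(d), 21.2 kcal/mol at ωB97X-D/6-311+G(d,p) and 22.2 kcal/mol at ωB97X-D/def2-SVP.

The reaction energies remain, with the level of the geometries at the head of the list. For this step, the calculation assigns a reaction energy in electronic energy between the separate, relaxed molecules of the two sides at B3LYP-D3(BJ)/def2-SVP in the gas phase that comes to 1.9 kcal/mol. Next comes a reaction energy in electronic energy between the separate, relaxed molecules of the two sides at B3LYP/6-31G(d)//B3LYP-D3(BJ)/def2-SVP in the gas phase that comes to -0.6 kcal/mol. The third entry is a reaction energy in electronic energy between the separate, relaxed molecules of the two sides at M06-2X/6-31G(d)//B3LYP-D3(BJ)/def2-SVP in the gas phase that comes to -4.2 kcal/mol. The two single points that share a functional yield a reaction energy in electronic energy between the separate, relaxed molecules of the two sides at ωB97X-D/6-311+G(d,p)//B3LYP-D3(BJ)/def2-SVP in the gas phase that comes to -2.4 kcal/mol and a reaction energy in electronic energy between the separate, relaxed molecules of the two sides at ωB97X-D/def2-SVP//B3LYP-D3(BJ)/def2-SVP in the gas phase that comes to -2.0 kcal/mol.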